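Start with what sits on each reacting atom. Partner A is `[CH2-:3][N+:7]#[C:4]CC`, which bears C3, C4 and N7, and partner B is `C/[CH:5]=[CH:2]\OC(F)(F)F`, which bears C2 and C5. On partner A, C3 is a methylene end with a formal negative charge, N7 carries a formal positive charge and links C3 to C4, and C4 bears an ethyl group. On partner B, C2 bears an oxygen that carries the trifluoromethyl group, and C5 bears a methyl group.

Now put the two sides together: `CC[C:4]#[N+:7][CH2-:3].C/[CH:5]=[CH:2]\OC(F)(F)F>>CC[C:4]1=[N:7][CH2:3][C@H:2](OC(F)(F)F)[C@@H:5]1C`. As drawn, from left to right, this step is a 1,3-dipolar cycloaddition of a nitrile ylide to an alkene. Which bonds have to change? C4-C5 forms and C3-C2 forms, C5-C2 drops to a single bond, and C4-N7 drops from a triple to a double bond. The product holds a five-membered ring.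

What would you expect from the structures alone? The forecaster reasoned that the oxygen on C2 pushed electron density onto C5, and that this made C5 the nucleophilic end of the alkene. It reasoned that C4 was the electrophilic site of partner A and C3 its nucleophilic site, a premise that is probably mistaken, since the nucleophilic end of such a nitrile ylide is usually the nitrile carbon, C4. On that premise, the forecaster expected the main orbital interaction to run from partner B into the empty orbital on C4. C4-C5 should therefore run ahead of C3-C2 at the transition state. The forecaster expected C4-C5 to be the shorter of the two forming bonds there. The forecaster judged that the weak donation from the oxygen left partner B neither strongly activated nor strongly deactivated, and it inferred the height of the barrier from that.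

So go to the saddle point. How long are the two forming bonds there? The optimised structure has 2.39 Å for C4-C5 and 2.49 Å for C3-C2 at the transition state. The forecast of 2.15 Å for C4-C5 came out 0.24 Å too short. The forecast of 2.45 Å for C3-C2 came out 0.04 Å too short, which counts as a hit. For comparison, the path finishes with a C4-C5 distance of 1.53 Å at the product end of the path and a C3-C2 distance of 1.54 Å. The saddle point carries a single imaginary frequency of 337i cm-1. How does that motion divide? Of the stretching of the two forming bonds in the imaginary mode, C3-C2 makes up 67%.

Charges are IAO charges and bond orders are Wiberg bond orders in the IAO basis, at B3LYP-D3(BJ)/def2-SVP. How far has each forming bond come? You find C4-C5 with a bond order of 0.24 at the transition state and C3-C2 with a bond order of 0.23. C4-C5 has made 25% of its change in bond order, and C3-C2 has made 24% of its change in bond order. The blind forecast that C4-C5 would be further along than C3-C2 at the transition state does not hold: at the transition state, C4-C5 and C3-C2 are about equally far along. Where on the path are you, then? The transition state is early, and the path runs in one stage.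

Which partner gives electrons? Partner A has given up 0.14 e of charge at the transition state, and partner B has taken up 0.14 e of charge at the transition state. The frontier orbitals of the two partners come next: the gap from the HOMO of partner B to the LUMO of partner A at B3LYP-D3(BJ)/def2-SVP, 6.9 eV, is larger than the gap from the HOMO of partner A to the LUMO of partner B at B3LYP-D3(BJ)/def2-SVP, 5.5 eV. The blind forecast that the main orbital interaction would run from partner B into partner A does not hold at this level.

How high is the barrier? What follows is electronic energy at ωB97M-V/def2-TZVP on geometries from B3LYP-D3(BJ)/def2-SVP in the gas phase, with each barrier counted from the complex of the two partners, wherever nothing else is named. For this step the calculation gives a barrier of 11.9 kcal/mol above the complex of the two partners, in electronic energy at ωB97M-V/def2-TZVP//B3LYP-D3(BJ)/def2-SVP in the gas phase. The blind forecast of 13.0 kcal/mol for the barrier in electronic energy above the complex of the two partners at ωB97M-V/def2-TZVP//B3LYP-D3(BJ)/def2-SVP in the gas phase came out 1.1 kcal/mol too high, which counts as a hit. What does it cost to bend each partner into shape? The 10.7 kcal/mol of electronic energy to distort partner A, the 6.7 kcal/mol of electronic energy to distort partner B and the electronic interaction energy of -12.8 kcal/mol between them add up to the barrier of 4.6 kcal/mol in electronic energy above the separated molecules at B3LYP-D3(BJ)/def2-SVP in the gas phase.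

And where does the step end? The path closes with a -74.2 kcal/mol reaction energy between the minima at the two ends of the path, in electronic energy at ωB97M-V/def2-TZVP//B3LYP-D3(BJ)/def2-SVP in the gas phase.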